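`N#CC[C:1](CC#N)=[C:2]=O.C[C:8]#[CH:3]`

Two cyanomethyl groups stand on the reacting carbon C1 of the ketene, and a methyl group stands on the reacting carbon C8 of the alkyne, in the reaction as drawn: `N#CC[C:1](CC#N)=[C:2]=O.C[C:8]#[CH:3]>>C[C:8]1=[CH:3][C:2](=O)[C:1]1(CC#N)CC#N`. The step drawn here, read from left to right, is a [2+2] cycloaddition of a ketene with an alkyne to a cyclobutenone. In the ketene `N#CC[C:1](=[C:2]=O)CC#N`, C1 is doubly bonded to C2, and C2 is doubly bonded to the oxygen atom, so C2 bears no substituent beyond these two double bonds. C1 carries no hydrogen: its two remaining bonds run to the methylene ends of the cyanomethyl groups, and each methylene carbon bears a cyano group. The two substituents on C1 are identical, and neither cyano group has a bond that changes in the reaction as drawn. In the alkyne `[CH:3]#[C:8]C`, C3 and C8 are joined by a triple bond. C8 bears the methyl group and C3 bears a hydrogen atom, so the two ends of the alkyne differ. Two bonds form: C1-C8 joins the substituted end of the ketene to the methyl-bearing end of the alkyne, and C2-C3 joins the central ketene carbon to the hydrogen-bearing end. In the same step, C1-C2 drops to a single bond and C3-C8 drops to a double bond. The carbon-oxygen double bond of the ketene stands unchanged as drawn. New in the product `C[C:8]1=[CH:3][C:2](=O)[C:1]1(CC#N)CC#N` is a four-membered carbocycle of C1, C2, C3 and C8, in which C2 is a ring carbonyl carbon, C1 is a quaternary carbon bearing both cyanomethyl groups, and the ring double bond carries the hydrogen atom on C3 and the methyl group on C8. The geometries come from B3LYP-D3(BJ)/def2-SVP; the barriers, electronic energies in the gas phase, count from the separated molecules. The barrier of this step: 24.9 kcal/mol at M06-2X/def2-TZVP; 23.7 kcal/mol at ωB97M-V/def2-TZVP; the move, -1.2 kcal/mol. Among the 51 steps of its class computed alike the median move is -0.8 kcal/mol; between -1.4 kcal/mol and +0.3 kcal/mol lie eight of ten: this step lies inside that span. In eight of ten or more of these steps the class's median, added to the barrier at M06-2X/def2-TZVP, gave the barrier at ωB97M-V/def2-TZVP to within 1.1 kcal/mol: on a next step of the class computed alike allow for that much. On this step itself 24.9 kcal/mol with the median added gives 24.1 kcal/mol, 0.4 kcal/mol from the 23.7 kcal/mol at ωB97M-V/def2-TZVP: within that allowance; without the median added the miss is 1.2 kcal/mol; this step is itself among the 51 steps counted.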